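Question: for the hydrogen shift `O[C@@H]1CC/C1=[N:9]/[OH:8]>>O[C@@H]1CC[C+]1[NH:9][O-:8]`, how far does the barrier differ from one level of theory to another when the structures are kept as they are?

Two bonds carry the step. O8-H8 breaks and N9-H8 forms, within one molecule. In the reactant `O[C@@H]1CC/C1=[N:9]/[OH:8]` the atom H8 sits on O8, and O8 is bonded to N9, which is drawn with a double bond to a carbon atom of a four-membered ring. The neighbouring ring carbon bears a hydroxyl group, which takes no part in the list of changing bonds. In the product `O[C@@H]1CC[C+]1[NH:9][O-:8]` the atom (the former H8) stands on N9, O8 is drawn with a negative formal charge and the ring carbon next to N9 with a positive one. H8 thus passes between two atoms that are themselves bonded to each other.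

The saddle point and the minima on both sides of it were optimised at B3LYP-D3(BJ)/def2-SVP in the gas phase; every other level enters as a single point on those structures. As a convention, unless something else is named, an energy here is an electronic energy at B3LYP-D3(BJ)/def2-SVP in the gas phase, and a barrier is counted from the minimum at the reactant end of the path.

What does each of the other levels do to the barrier? How high is it at each of them? And where does the product lie relative to the reactant?

The shifts come before the barriers, with the level that has the same basis set at the head. Set against B3LYP-D3(BJ)/def2-SVP, B3LYP/def2-SVP//B3LYP-D3(BJ)/def2-SVP moves the barrier, counted from the minimum at the reactant end of the path, by 0.0 kcal/mol, which counts as about the same, both in electronic energy in the gas phase. Next, set against B3LYP-D3(BJ)/def2-SVP, M06-2X/def2-TZVP//B3LYP-D3(BJ)/def2-SVP raises the barrier, counted from the minimum at the reactant end of the path, by 2.2 kcal/mol, both in electronic energy in the gas phase. Finally, set against B3LYP-D3(BJ)/def2-SVP, ωB97M-V/def2-TZVP//B3LYP-D3(BJ)/def2-SVP raises the barrier, counted from the minimum at the reactant end of the path, by 2.1 kcal/mol, both in electronic energy in the gas phase.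

Now the barriers themselves, in the same sequence of levels: keeping the structures of the saddle point and of the minima on both sides as B3LYP-D3(BJ)/def2-SVP gave them, the barrier in electronic energy above the minimum at the reactant end of the path in the gas phase is 54.4 kcal/mol at B3LYP-D3(BJ)/def2-SVP, 54.4 kcal/mol at B3LYP/def2-SVP, 56.6 kcal/mol at M06-2X/def2-TZVP and 56.5 kcal/mol at ωB97M-V/def2-TZVP.

The reaction energies stand apart from the barriers. At the geometry's own level the calculation finds a reaction energy of 8.6 kcal/mol in electronic energy between the minima at the two ends of the path at B3LYP-D3(BJ)/def2-SVP in the gas phase. The single points yield a reaction energy of 8.8 kcal/mol in electronic energy between the minima at the two ends of the path at B3LYP/def2-SVP//B3LYP-D3(BJ)/def2-SVP in the gas phase. Then there is a reaction energy of 12.3 kcal/mol in electronic energy between the minima at the two ends of the path at M06-2X/def2-TZVP//B3LYP-D3(BJ)/def2-SVP in the gas phase. The remaining level has a reaction energy of 12.7 kcal/mol in electronic energy between the minima at the two ends of the path at ωB97M-V/def2-TZVP//B3LYP-D3(BJ)/def2-SVP in the gas phase.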